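Bonds to make and break, by atom label, in `[BH3-:8][NH3+:7].C[C@H](c1c(F)c(F)c(F)c(F)c1F)[CH:9]=[O:2]>>[BH2:8][NH2:7].C[C@H](c1c(F)c(F)c(F)c(F)c1F)[CH2:9][OH:2]`: H7-O2 and H8-C9 form, H7-N7 and B8-H8 break. The step drawn here, read from left to right, is a transfer of two hydrogens from an amine borane to a carbonyl group.

Two molecules in, two molecules out. The amine borane is `[BH3-:8][NH3+:7]`. B8 and N7 are bonded to each other, and each of them carries three hydrogens. B8 has a formal minus charge and N7 a formal plus charge. Of the three hydrogens on N7, H7 is the one in play, and the other two stay on N7. Of the three on B8, H8 is the one in play, and the other two stay on B8. Note the split as drawn: H7 comes from the end with the plus charge, H8 from the end with the minus charge.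

The other partner is the aldehyde `C[C@@H]([CH:9]=[O:2])c1c(F)c(F)c(F)c(F)c1F`. C9 carries O2 through a double bond, one hydrogen, and a neighbouring carbon that is a stereocentre. That carbon bears a methyl group, a hydrogen and a pentafluorophenyl ring: six ring carbons, five of them with fluorine, the sixth bonded to the stereocentre. O2 is bonded to C9 alone and has no hydrogen. None of the bonds at the stereocentre changes, and its drawn configuration is the same on both sides.

H7 and H8 come from neighbouring atoms, N7 and B8, and arrive on neighbouring atoms, O2 and C9. C9-O2 drops to a single bond. In the alcohol `C[C@@H]([CH2:9][OH:2])c1c(F)c(F)c(F)c(F)c1F`, O2 bears the former H7 and C9 bears the former H8 beside the hydrogen it already had. In `[BH2:8][NH2:7]`, B8 and N7 bear two hydrogens each, and neither has a formal charge.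

Geometries from B3LYP-D3(BJ)/def2-SVP; on them electronic energies in the gas phase, barriers from the complex of the two partners. From the separated molecules this step's barrier at B3LYP-D3(BJ)/def2-SVP reads -1.8 kcal/mol: the minus sign means that the saddle point lies below them; they first bind to a complex 11.5 kcal/mol below them, and from that complex the barriers here are counted. Keep basis-set superposition in mind: with a double-zeta basis, partners that sit close use each other's basis functions, so the complex and the saddle point both come out a few kcal/mol too low relative to the separated molecules. The barrier of this step: 9.7 kcal/mol at B3LYP-D3(BJ)/def2-SVP; 13.1 kcal/mol at ωB97M-V/def2-TZVP; the move, +3.4 kcal/mol. Eight of ten of the 155 steps of its class computed alike show a move between +2.4 kcal/mol and +4.3 kcal/mol, with a median of +3.4 kcal/mol: this step lies inside that span. The barrier at B3LYP-D3(BJ)/def2-SVP with the class's median added came within 1.0 kcal/mol of the barrier at ωB97M-V/def2-TZVP in eight of ten or more of these steps: allow for as much on a next step of the class. For this step the sum is 13.1 kcal/mol and the barrier at ωB97M-V/def2-TZVP 13.1 kcal/mol: 0.0 kcal/mol apart, within the allowance; taken as it is, the barrier at B3LYP-D3(BJ)/def2-SVP misses that at ωB97M-V/def2-TZVP by 3.4 kcal/mol; this step is one of the 155 steps counted.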